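What was the forecaster's first thought on seeing the structures? Let me put the drawing up before I answer: `[CH3:8][OH:9].N#Cc1cccc(C[CH:3]=[O:2])c1>>[CH2:8]=[O:9].N#Cc1cccc(C[CH2:3][OH:2])c1`.

The step drawn here, read from left to right, is an uncatalysed transfer of two hydrogens from an alcohol to a carbonyl group. Partner A is `[CH3:8][OH:9]`, which bears H9, H8, C8 and O9, and partner B is `N#Cc1cccc(C[CH:3]=[O:2])c1`, which bears O2 and C3.

Follow the labels with me. On partner A, C8 carries H8, and O9 carries H9. On partner B, C3 is joined to O2 by a double bond, and a methylene group links C3 to a benzene ring with a cyano group in the meta position. Which bonds must go, and which must come? H8-C8 and O9-H9 break, while H8-C3 and H9-O2 form. On the right-hand side of the drawing, C8-O9 rises to a double bond and C3-O2 drops to a single bond.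

Back to that first thought. The forecaster pictured both hydrogens moving in one concerted event through a cyclic arrangement of atoms. It reasoned that H8 would move as a hydride and H9 as a proton.

What would such an event cost? The forecaster reasoned that the hydride would have to cross between two carbons with no metal or acid to polarise the carbonyl group. It thought that both partial bonds would have to stretch considerably. The forecaster expected the cyano group to act only weakly through the methylene spacer. It reasoned that a penalty for bringing two molecules into a tight cycle should come on top of the electronic barrier.

And where would the saddle point lie along the path? The forecaster expected the products to lie above the reactants in energy. It reasoned that the transition state would shift toward the products, and it concluded that the transition state should be late. The forecaster expected the proton transfer to be advanced, and it guessed a somewhat longer forming H8-C3 bond beside the forming H9-O2 bond.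

Now you can turn to the calculation. What follows is free energy (low modes after Grimme, 1 atm) at ωB97M-V/def2-TZVP on geometries from B3LYP-D3(BJ)/def2-SVP in the gas phase, with each barrier counted from the separated molecules, wherever nothing else is named.

Start with the two sides of the drawing. The step carries a reaction energy of 4.2 kcal/mol in free energy (low modes after Grimme, 1 atm) between the separate, relaxed molecules of the two sides at ωB97M-V/def2-TZVP//B3LYP-D3(BJ)/def2-SVP in the gas phase.

How high is the climb between them? The calculation gives a barrier that comes to 39.8 kcal/mol in free energy (low modes after Grimme, 1 atm) above the separated molecules at ωB97M-V/def2-TZVP//B3LYP-D3(BJ)/def2-SVP in the gas phase. The blind forecast of 50.0 kcal/mol for the barrier in free energy (low modes after Grimme, 1 atm) above the separated molecules at ωB97M-V/def2-TZVP//B3LYP-D3(BJ)/def2-SVP in the gas phase was 10.2 kcal/mol too high.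

What does the route look like between the two ends? The path has a single stage.

Go to the saddle point and take the carbon side. The optimised structure has H8-C3 measuring 1.34 Å at the transition state. The forecast of 1.35 Å for H8-C3 was 0.01 Å too long, which counts as a hit. The bond that H8 is leaving begins as H8-C8 measuring 1.11 Å at the reactant end of the path and stands at H8-C8 measuring 1.36 Å at the transition state.

Now cross to the oxygen side of the cycle. There the structure has H9-O2 measuring 1.19 Å. The forecast of 1.15 Å for H9-O2 was 0.04 Å too short, which counts as a hit. The bond that H9 is leaving begins as O9-H9 measuring 0.97 Å at the reactant end of the path and stands at O9-H9 measuring 1.19 Å at the transition state.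

What about the electrons on the reacting atoms? Charges are IAO charges and bond orders are Wiberg bond orders in the IAO basis, at B3LYP-D3(BJ)/def2-SVP. Compare each atom at the two points of the path. The carbon of partner B carries a charge of 0.28 e on C3 at the reactant end of the path and a charge of 0.14 e on C3 at the transition state. Its oxygen carries a charge of -0.36 e on O2 at the reactant end of the path and a charge of -0.48 e on O2 at the transition state. Over on partner A, the carbon carries a charge of -0.16 e on C8 at the reactant end of the path and a charge of 0.01 e on C8 at the transition state. Its oxygen carries a charge of -0.55 e on O9 at the reactant end of the path and a charge of -0.46 e on O9 at the transition state.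

Step back for a moment to the separate molecules and their frontier orbitals. The gap from the HOMO of partner A to the LUMO of partner B at B3LYP-D3(BJ)/def2-SVP, 5.6 eV, is smaller than the gap from the HOMO of partner B to the LUMO of partner A at B3LYP-D3(BJ)/def2-SVP, 8.8 eV.

Then return to the saddle point and ask how far the bonds have come. Take the bonds that H8 and H9 are moving between, and start with the new ones on partner B. The bond order of H8-C3 at the transition state, 0.47, and that of H9-O2, 0.43, are about the same. Now look at the two bonds on partner A that are being given up. The bond order of H8-C8 at the transition state, 0.46, and that of O9-H9, 0.44, are about the same. The two carbon-oxygen bonds show a C8-O9 bond order of 1.34 at the transition state and a C3-O2 bond order of 1.31.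

Put the four changing bonds on one scale. The four forming and breaking bonds have made 51% of their change in bond order on average. H8-C3, H9-O2, H8-C8 and O9-H9 are about equally far along at the transition state.

As for the position of the transition state along the path, the blind forecast that the transition state would be late does not hold: the saddle point is central.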